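The forecaster had the two drawn structures, the bonds that change, the level and the medium. It had no number from the calculation: no energy, no distance, no charge. Anyone can read the same things off the page. Partner A is `C[CH:4]=[C:8]=O`, which bears C4 and C8, and partner B is `[O:5]=[CH:9]C(F)F`, which bears O5 and C9. The methyl group stands on C4 and the difluoromethyl group stands on C9. Two new bonds are drawn, C4-C9 and C8-O5. C4-C8 drops to a single bond and C9-O5 drops to a single bond, while C8 keeps its other oxygen as a carbonyl group. The product is drawn with a four-membered ring carrying the methyl group and the difluoromethyl group.

From there the reasoning went to the substituents. The forecaster argued that the methyl group should make C4 more nucleophilic and should help its attack on C9. It reasoned that the difluoromethyl group would make C9 a good electrophile, but that it would make O5 a poor nucleophile toward C8. The forecaster concluded that C4-C9 should be the shorter of the two forming bonds at the transition state, and that C8-O5 should be noticeably longer. Both bonds should still be long at that point, and the forecaster expected the transition state to sit midway between reactants and product. The forecaster reasoned that closing the ring would demand considerable distortion of both partners. It guessed a barrier that would carry that cost, for a step that should still be hard going without a catalyst.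

Turning to the calculation, along the path the bonds change in one stage. The optimised saddle point has a C4-C9 distance of 2.09 Å at the transition state. The forecast of 2.15 Å for C4-C9 was 0.06 Å too long, which counts as a hit. The carbon-oxygen bond in the making comes in with a C8-O5 distance of 2.03 Å. The forecast of 2.25 Å for C8-O5 was 0.22 Å too long. The guess that C4-C9 would be the shorter of the two forming bonds does not hold: C8-O5 is slightly shorter at the transition state. The closed ring then has a C4-C9 distance of 1.54 Å at the product end of the path and a C8-O5 distance of 1.38 Å.

Distances are one way to follow the bonding, and bond orders are another. The bond orders are of Wiberg's kind, in the IAO basis and the charges are IAO charges, at B3LYP-D3(BJ)/def2-SVP. The two new links stand at a bond order of 0.39 for C4-C9 at the transition state and a bond order of 0.28 for C8-O5. The bonds already present in the partners carry a bond order of 1.34 for C4-C8 and a bond order of 1.43 for C9-O5. Set against the finished ring, C4-C9 has made 39% of its change in bond order, and C8-O5 has made 26% of its change in bond order. The two forming bonds have made 33% of their change in bond order on average, with a synchronicity of 0.80 at the transition state. The blind forecast that the transition state would be central does not hold: this is an early transition state.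

Next come the electrons. On the frontier orbitals of the separate partners, the gap from the HOMO of partner A to the LUMO of partner B at B3LYP-D3(BJ)/def2-SVP, 4.3 eV, is smaller than the gap from the HOMO of partner B to the LUMO of partner A at B3LYP-D3(BJ)/def2-SVP, 6.9 eV. At the saddle point, partner A has given up 0.21 e of charge at the transition state, and partner B has taken up 0.21 e of charge at the transition state. O5 starts with a charge of -0.34 e on O5 at the reactant end of the path and arrives at a charge of -0.49 e on O5 at the transition state. On C4 the path opens with a charge of -0.35 e on C4 at the reactant end of the path and comes to a charge of -0.26 e on C4 at the transition state.

That leaves the energy, the number a chemist planning this step wants most. The level is ωB97M-V/def2-TZVP//B3LYP-D3(BJ)/def2-SVP in the gas phase and the energies are given in electronic energy, unless something else is named; a barrier is counted from the separated molecules. Across the whole step the calculation has a reaction energy of -39.7 kcal/mol in electronic energy between the separate, relaxed molecules of the two sides at ωB97M-V/def2-TZVP//B3LYP-D3(BJ)/def2-SVP in the gas phase. Bending each partner into its saddle-point shape costs energy, and the two partners pay different amounts. The electronic distortion energy of partner A at B3LYP-D3(BJ)/def2-SVP in the gas phase, 14.8 kcal/mol, is larger than that of partner B, 8.6 kcal/mol. The 14.8 kcal/mol of electronic energy to distort partner A, the 8.6 kcal/mol of electronic energy to distort partner B and the electronic interaction energy of -5.8 kcal/mol between them add up to the barrier of 17.6 kcal/mol in electronic energy above the separated molecules at B3LYP-D3(BJ)/def2-SVP in the gas phase. That figure can be tried in two ways, and the first is a change of surroundings. Going from the gas phase to the SMD (solvation model based on density) continuum model of acetonitrile at B3LYP-D3(BJ)/def2-SVP, in electronic energy, moves the barrier, counted from the separated molecules, by 0.8 kcal/mol, which counts as about the same. Going from the gas phase to the SMD (solvation model based on density) continuum model of toluene at B3LYP-D3(BJ)/def2-SVP, in electronic energy, moves the barrier, counted from the separated molecules, by 0.2 kcal/mol, which counts as about the same. The choice of functional and basis set is the other thing to try. On the geometries optimised at B3LYP-D3(BJ)/def2-SVP, the saddle point's and those of the minima on both sides, the barrier in electronic energy above the separated molecules in the gas phase comes to 17.6 kcal/mol at B3LYP-D3(BJ)/def2-SVP, 19.1 kcal/mol at M06-2X/6-31G(d), 16.8 kcal/mol at PBE0-D3(BJ)/def2-TZVP, 22.2 kcal/mol at ωB97X-D/6-311+G(d,p) and 20.4 kcal/mol at ωB97M-V/def2-TZVP. The blind forecast of 28.0 kcal/mol for the barrier in electronic energy above the separated molecules at ωB97M-V/def2-TZVP//B3LYP-D3(BJ)/def2-SVP in the gas phase was 7.6 kcal/mol too high.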